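`FC(F)(F)[C:6]#[C:8]C(F)(F)F.C[BH:1]C`

What sits at the reacting atoms? A trifluoromethyl group sits on each of the alkyne carbons, C6 and C8, and two methyl groups and H1 sit on B1, in the reaction as drawn: `FC(F)(F)[C:6]#[C:8]C(F)(F)F.C[BH:1]C>>C[B:1](C)/[C:6](C(F)(F)F)=[CH:8]/C(F)(F)F`.

As drawn, from left to right, this step is a hydroboration of an alkyne by a free monomeric borane, boron and hydrogen adding to one side over four centres.

Which molecules stand on each side? On the left stand two molecules, an alkyne and the borane dimethylborane. The two ends of the alkyne are alike as drawn, and only the labels C6 and C8 tell them apart. On the right stands one molecule, an alkenylborane.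

Which bonds are new, and which are gone? Two bonds form, C6-B1 and C8-H1, and one breaks, B1-H1. H1 passes from B1 to C8. Where the alkyne has a triple bond between C6 and C8, the product has a double bond.

What does each alkene carbon carry in the product? C6 carries B1 and one trifluoromethyl group, and C8 carries the former H1 and the other trifluoromethyl group. The drawn double bond has B1 and H1 cis to each other, and the two trifluoromethyl groups are also cis to each other.

The comparison is of electronic energies in the gas phase; the two levels differ in how the energy is computed, not in the structures: the geometries are those of B3LYP-D3(BJ)/def2-SVP; reaction energies are differences between the separate, relaxed molecules of the two sides.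

The reaction energy of this step is -63.6 kcal/mol at B3LYP-D3(BJ)/def2-SVP, -58.2 kcal/mol at B3LYP-D3(BJ)/def2-TZVP; that is a shift of +5.4 kcal/mol.

Within the class, over 104 counted steps, the median shift is +4.4 kcal/mol and eight of ten fall between +4.0 kcal/mol and +5.3 kcal/mol; this step is among those counted and lies over that span.

With a further step of this class in hand, the class's rule gives that step's reaction energy at B3LYP-D3(BJ)/def2-TZVP as the one at B3LYP-D3(BJ)/def2-SVP plus 4.4 kcal/mol, with a margin of 0.9 kcal/mol (how far that span reaches from its median); such a margin covers the move from one level to the other and says nothing of the error left at the second.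

Applied to this step, the rule turns -63.6 kcal/mol into -59.2 kcal/mol (plus 4.4 kcal/mol); the calculation at B3LYP-D3(BJ)/def2-TZVP has -58.2 kcal/mol, 1.0 kcal/mol away, outside the margin.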